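Question: for the loss of methane from the amidine `[H]/N=[C:6](/[NH:4]C(C)N)[CH3:8]`, what does a forecast from the structures alone say about the saddle point and the barrier, and what does the calculation say on each item?

The forecaster could see the drawn reactant, the two products `CC(N)[N:4]=[C:6]=N` and `[CH4:8]`, and the list of bonds that change. It could see no energy, no length and no bond order of the calculation. As drawn, H4 sits on N4 in the reactant and on C8 in the product. C8-H4 forms, N4-H4 breaks and C8-C6 breaks. The reacting atoms N4, C6, C8 and H4 make up a ring of four atoms at the transition state.

The forecaster reasoned that a hydrogen bridging nitrogen and carbon in so small a ring would have poor orbital overlap. It expected no help from a cyclic arrangement of six electrons, so the barrier should be very high. The forecaster judged that the neighbouring groups would do little to stabilise developing partial charges. It thought that the methyl carbon would be a poor acceptor of charge of either sign. The forecaster argued that the cumulated product should be less stable than the amidine, so the step should cost some energy overall. From this the forecaster concluded that the transition state would be central. It expected H4 to lie roughly between its two partners, with the bond to nitrogen stretched and the new bond to carbon still long.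

The RGD1 data set reports no path followed from this saddle point at a DFT level; it assigned the saddle point to this reaction with a trained classifier. The saddle point and the energies are the set's: electronic energies at B3LYP-D3/TZVP in the gas phase, each side as the set optimised it, each molecule on its own. Ours, at B3LYP-D3(BJ)/def2-SVP on the set's geometries, are the bond orders (Wiberg, IAO basis) and the IAO charges.

The geometry of the four-atom ring comes before the energies. For the new bond to the methyl carbon the optimised saddle point has a C8-H4 distance of 1.47 Å at the transition state. The forecast of 1.45 Å for C8-H4 came out 0.02 Å too short, which counts as a hit. The bond from nitrogen to the same hydrogen shows an N4-H4 distance of 1.26 Å. On this second length, the forecast of 1.35 Å for N4-H4 came out 0.09 Å too long, which counts as a hit. The third changing bond has a C8-C6 distance of 2.14 Å.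

The bond orders tell how far each change has come. C8-H4 has made 32% of its change in bond order, and N4-H4 has made 50% of its change in bond order. C8-C6 has made 66% of its change in bond order. At the transition state, C8-C6 is further along than C8-H4. The bond between N4 and C6 has a bond order of 1.49 for N4-C6 at the transition state. On average the three forming and breaking bonds stand at 49% of their change in bond order, and the calculation assigns a synchronicity of 0.83 at the transition state. As to the position of the saddle point, the blind forecast that the transition state would be central holds: the saddle point is central.

Now the energies. The two sides differ by a 19.0 kcal/mol reaction energy. The back reaction has a 76.1 kcal/mol reverse barrier above the separate products. In the forward direction the calculation finds a barrier above the reactant that comes to 95.1 kcal/mol. Concerning that height, the blind forecast of 72.0 kcal/mol for the barrier came out 23.1 kcal/mol too low.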